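On the nitrone side of `C/[N+:6]([O-:3])=[CH:1]/c1ccc(F)cc1.C1[CH:8]=[CH:5]1>>C[N:6]1[O:3][C@H:5]2C[C@H:8]2[C@H:1]1c1ccc(F)cc1`, N6 carries a methyl group, and C1 carries one hydrogen and a phenyl ring with fluorine para to C1.

The step drawn here, read from left to right, is a 1,3-dipolar cycloaddition of a nitrone to an alkene.

N6 bears the formal positive charge, O3 is bonded to N6 and bears the formal negative charge, and C1-N6 is drawn as a double bond. The alkene is a three-membered ring: C8 and C5 each carry one hydrogen, a double bond joins them, and a methylene group is bonded to both. On the right stands one neutral molecule with two rings that share the C8-C5 bond. Two bonds form: C1-C8 joins the benzylic end of the nitrone to the alkene, and O3-C5 joins the nitrone's oxygen to the other alkene carbon. C1-N6 drops to a single bond, and C8-C5 drops to a single bond. The formal charges on N6 and O3 are gone. The new ring has five atoms, N6, O3, C5, C8 and C1, and it is fused to the three-membered ring. C1, C5 and C8 are each drawn as stereocentres with one hydrogen.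

Both levels are run on one set of geometries, from B3LYP-D3(BJ)/def2-SVP; reaction energies are differences between the separate, relaxed molecules of the two sides; all energies are electronic energies in the gas phase. This step's reaction energy is -49.7 kcal/mol at B3LYP-D3(BJ)/def2-SVP and -55.1 kcal/mol at ωB97M-V/def2-TZVP: the reaction energy shifts by -5.4 kcal/mol. Over 482 counted steps of this class, the shift has its median at -3.8 kcal/mol; -6.0 kcal/mol to -2.4 kcal/mol holds eight of ten; this step, one of those counted, lies inside that span. Given a further step of the class, the reaction energy at ωB97M-V/def2-TZVP is estimated as the one at B3LYP-D3(BJ)/def2-SVP less 3.8 kcal/mol, allowing 2.2 kcal/mol, that span's farthest reach from its median; it is the shift's spread that the margin measures: how near either level comes to the true value is another matter. On this step: -49.7 kcal/mol less 3.8 kcal/mol gives -53.5 kcal/mol, against -55.1 kcal/mol at ωB97M-V/def2-TZVP; the two values lie 1.6 kcal/mol apart, inside the margin.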